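What does the transition state of `CC(=O)OC[CH:7]=[C:2](C)C.FC(F)(F)[C:9](=[O:6])[O:3][OH:4]>>CC(=O)OC[C@@H:7]1[C:2](C)(C)[O:4]1.FC(F)(F)[C:9]([OH:6])=[O:3]` look like, and how high is the barrier to reach it?

Seeing the structures, the forecaster thought that the two methyl groups on C2 should make the double bond electron-rich. As drawn, from left to right, this step is an epoxidation of an alkene by a peracid (the Prilezhaev reaction). Partner A is `CC(=O)OC[CH:7]=[C:2](C)C`, which bears C2 and C7, and partner B is `[O:6]=[C:9]([O:3][OH:4])C(F)(F)F`, which bears O3, O4, O6, C9 and H4.

The drawing can be read directly. In partner A the double bond joins C2 and C7. C2 carries two methyl groups, and C7 carries one hydrogen and the methylene group that links it to the ester oxygen. In partner B, C9 carries the trifluoromethyl group, O6 and O3. O3 is joined to O4, and O4 carries H4. Three bonds form, C7-O4, C2-O4 and H4-O6, and two break, O4-H4 and O4-O3. C7-C2 drops to a single bond, C9-O6 drops to a single bond, and O3-C9 rises to a double bond. The first product on the right of the arrow carries a three-membered ring. O4 therefore leaves partner B, and H4 remains with the acid.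

The forecaster reasoned that the trifluoromethyl group would make the peracid a very reactive oxidant with a strongly electrophilic oxygen. It reasoned that this pairing of alkene and oxidant should give a low barrier. The forecaster inferred an early transition state with long forming bonds. The forecaster argued that C2 would bear positive charge well and would stay the farther of the two carbons from O4. The forecaster expected the move of H4 towards O6 to lag behind the oxygen transfer, but it thought that this move would have clearly begun at the saddle point.

The height of the climb is the next matter. Unless the sentence names something else, read every energy as electronic energy at B3LYP-D3(BJ)/def2-TZVP on geometries from B3LYP-D3(BJ)/def2-SVP in the gas phase and every barrier as measured from the separated molecules. In the calculation the step has a barrier of 4.8 kcal/mol above the separated molecules, in electronic energy at B3LYP-D3(BJ)/def2-TZVP//B3LYP-D3(BJ)/def2-SVP in the gas phase. The blind forecast of 9.0 kcal/mol for the barrier in electronic energy above the separated molecules at B3LYP-D3(BJ)/def2-TZVP//B3LYP-D3(BJ)/def2-SVP in the gas phase proved 4.2 kcal/mol too high. The step as a whole comes with a -49.6 kcal/mol reaction energy between the separate, relaxed molecules of the two sides, in electronic energy at B3LYP-D3(BJ)/def2-TZVP//B3LYP-D3(BJ)/def2-SVP in the gas phase.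

The following question is what each partner pays to take up its shape at the saddle point. The electronic distortion energy of partner B at B3LYP-D3(BJ)/def2-SVP in the gas phase, 20.5 kcal/mol, is larger than that of partner A, 1.7 kcal/mol. Set beside this, the computed pair has an electronic interaction energy of -20.6 kcal/mol between the two distorted partners at the transition state at B3LYP-D3(BJ)/def2-SVP in the gas phase. Among the frontier orbitals stand the HOMO of partner A at -6.7 eV at B3LYP-D3(BJ)/def2-SVP and the LUMO of partner B at -1.7 eV at B3LYP-D3(BJ)/def2-SVP. The gap from the HOMO of partner A to the LUMO of partner B at B3LYP-D3(BJ)/def2-SVP, 5.1 eV, is smaller than the gap from the HOMO of partner B to the LUMO of partner A at B3LYP-D3(BJ)/def2-SVP, 8.8 eV.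

Now the saddle point itself, beginning with the two carbons of the double bond. Across that pair, C7-O4 at the transition state, 2.19 Å, and C2-O4, 2.19 Å, are about the same. The blind forecast of 2.30 Å for C2-O4 at the transition state proved 0.11 Å too long, which counts as a hit. The optimised product has a C7-O4 distance of 1.44 Å at the product end of the path and a C2-O4 distance of 1.45 Å. For the peroxide bond the calculation has an O4-O3 distance of 1.43 Å at the reactant end of the path and then an O4-O3 distance of 1.77 Å at the transition state. There remains the hydrogen. The reactant has an O4-H4 distance of 0.99 Å at the reactant end of the path. At the saddle point, H4-O6 at the transition state, 1.79 Å, is longer than O4-H4, 0.99 Å. The blind forecast of 1.55 Å for H4-O6 at the transition state proved 0.24 Å too short.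

For the remaining questions, by bond order is meant the Wiberg bond order in the IAO basis, by charge the IAO charge, at B3LYP-D3(BJ)/def2-SVP. Around the two carbons, the bond order of C7-O4 at the transition state, 0.25, and that of C2-O4, 0.20, are about the same. Around O4, the bond order of O4-O3 at the transition state, 0.57, is smaller than that of O4-H4, 0.76. The other bonds of the drawing appear with C7-C2 with a bond order of 1.52 at the transition state, O3-C9 with a bond order of 1.30 and C9-O6 with a bond order of 1.66. Between the two molecules, partner A has given up 0.32 e of charge at the transition state, and partner B has taken up 0.32 e of charge at the transition state.

How far has each bond come? C7-O4 has made 27% of its change in bond order at the transition state, and C2-O4 has made 23% of its change in bond order. For the peroxide bond, O4-O3 has made 42% of its change in bond order. On the side of the hydrogen, H4-O6 has made 13% of its change in bond order, and O4-H4 has made 0% of its change in bond order. Along the path O4-O3 changes before C2-O4, and along the path H4-O6 lags behind C2-O4. Along the path H4-O6 and O4-H4 change together. The path runs in one stage. The several forming and breaking bonds have made 21% of their change in bond order on average at the transition state. The blind forecast that the transition state would be early holds: the saddle point is early.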